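`C[N-:3][N+:7]#[C:4]C(F)(F)F.N#C/[CH:6]=[CH:2]\C#N`

Are C4-C6 and N3-C2 the bonds that have to be made, and does any bond have to be broken, in `C[N-:3][N+:7]#[C:4]C(F)(F)F.N#C/[CH:6]=[CH:2]\C#N>>C[N:3]1[N:7]=[C:4](C(F)(F)F)[C@@H:6](C#N)[C@H:2]1C#N`?

The step drawn here, read from left to right, is a 1,3-dipolar cycloaddition of a nitrile imine to an alkene.

C4-C6 forms and N3-C2 forms, and each new bond joins the two molecules of the left side. No bond is broken outright as drawn. C6-C2 drops to a single bond, and the triple bond of the nitrile imine appears as a double bond in the product.

What are the two molecules on the left? One is the open-chain nitrile imine `C[N-:3][N+:7]#[C:4]C(F)(F)F`. N3 carries a methyl group and a formal negative charge. N7 carries a formal positive charge and is joined to C4 by a triple bond, and C4 carries a trifluoromethyl group. The other is the alkene `N#C/[CH:6]=[CH:2]\C#N`, whose double bond lies between C6 and C2. Each of these two carbons carries one hydrogen and one cyano group, and the two cyano groups are drawn cis.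

What stands on the right? One neutral molecule, `C[N:3]1[N:7]=[C:4](C(F)(F)F)[C@@H:6](C#N)[C@H:2]1C#N`, with a five-membered ring. C6 and C2 are its two stereocentres, each drawn with a defined configuration.

Electronic energies in the gas phase are used throughout; the geometries come from B3LYP-D3(BJ)/def2-SVP and stay the same at both levels; by reaction energy is meant the difference between the separate, relaxed molecules of the two sides.

This step's reaction energy reads -51.6 kcal/mol at B3LYP/def2-SVP and -59.8 kcal/mol at B3LYP-D3(BJ)/def2-SVP; the shift is -8.2 kcal/mol.

Among the 323 steps counted for this class, the shift has a median of -7.1 kcal/mol, eight of ten from -9.2 kcal/mol to -5.6 kcal/mol; among those counted, this step lies inside that span.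

For a further step in this class, the class's rule gives its reaction energy at B3LYP-D3(BJ)/def2-SVP as the one at B3LYP/def2-SVP less 7.1 kcal/mol, usually to within 2.1 kcal/mol (how far the span above reaches from its median); what the margin covers is the shift's spread among the counted steps, not the error of either level.

Applied to this step, the rule turns -51.6 kcal/mol into -58.7 kcal/mol (less 7.1 kcal/mol); at B3LYP-D3(BJ)/def2-SVP the calculation gives -59.8 kcal/mol; the difference, 1.1 kcal/mol, is inside the margin.

How often such an estimate holds was counted on some computed cases of the class; for further cases it may hold less often.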